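`O=[c:3]1[o:7][c:9](-c2c(F)c(F)c(F)c(F)c2F)[n:5][s:2]1`

A pentafluorophenyl group sits on C9 and a carbonyl oxygen sits on C3 in the reaction `O=[c:3]1[o:7][c:9](-c2c(F)c(F)c(F)c(F)c2F)[n:5][s:2]1>>O=[C:3]=[O:7].Fc1c(F)c(F)c([C:9]#[N+:5][S-:2])c(F)c1F`. The starting material is a ring of five atoms: one sulfur, one nitrogen, one oxygen and two carbons. S2 is bonded to the carbonyl carbon C3 and to N5, O7 links C3 to C9, and N5 links C9 back to S2. Neither S2 nor N5 carries a substituent. C9 holds the aryl ring through a single carbon-carbon bond. That aryl ring has fluorine on all five of its free positions, the two next to its point of attachment among them.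

One molecule goes in and two come out. The ring comes apart at two places: C9-O7 breaks and S2-C3 breaks. C3 leaves with O7 and its carbonyl oxygen as carbon dioxide, where C3-O7 rises to a double bond and C3 has two neighbours, both oxygen. The other product is an open chain, a nitrile sulfide. In it C9-N5 is a triple bond, N5 bears a formal positive charge, and S2, with N5 as its one neighbour, bears a formal negative charge.

30 reactions that we have computed ourselves make up a card (the numbers of one class's reactions, counted together) of this reaction's class: each is, as drawn, a loss of carbon dioxide from a 1,3,4-oxathiazol-2-one to a nitrile sulfide; they all start from a 1,3,4-oxathiazol-2-one with an aryl, hetaryl, alkyl or substituted alkyl group at position 5. A barrier counts from the minimum at the reactant end of the path; all energies are electronic, at ωB97M-V/def2-TZVP//B3LYP-D3(BJ)/def2-SVP in the gas phase. The card's barriers have a median of 42.1 kcal/mol; eight of ten lie between 38.6 kcal/mol and 43.3 kcal/mol. For a member left out, the estimate by the others' median lies 1.7 kcal/mol from its calculated barrier on the mean; it comes within two kcal/mol for 70% of the members. The card's estimate for this reaction, made without it, comes to 42.1 kcal/mol. This reaction's calculated barrier is 40.9 kcal/mol. Of the card's barriers eight in ten fill a range, and this one lies inside it. The estimate came out 1.2 kcal/mol too high, a miss smaller than the card's mean error of 1.7 kcal/mol. At the saddle point, the card has C9-O7 between 2.01 Å and 2.05 Å in eight of ten reactions and estimates 2.04 Å; calculated: 2.01 Å; the card has S2-C3 between 2.18 Å and 2.25 Å in eight of ten reactions and estimates 2.21 Å; calculated: 2.20 Å.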